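`Cl[C:4]1=[CH:7][CH:2]=[CH:3]C1.O=C[C:9](Br)=[CH2:8]`

Two carbon-carbon bonds have to be made in this step, C4-C9 and C3-C8, and no bond is broken outright. C4 is the ring carbon of `Cl[C:4]1=[CH:7][CH:2]=[CH:3]C1` that bears chlorine, and C3 is the other end of its conjugated four-carbon unit, which runs C4, C7, C2, C3. C9 is the carbon of `O=C[C:9](Br)=[CH2:8]` that carries both bromine and the aldehyde group, and C8 is its methylene end. As drawn, C4-C7 drops to a single bond, C2-C3 drops to a single bond, and C9-C8 drops to a single bond, while C7-C2 rises to a double bond. The product `O=C[C@@:9]1(Br)[C@@:4]2(Cl)C[C@H:3]([CH:2]=[CH:7]2)[CH2:8]1` is a bicycle in which chlorine stands on a bridgehead, next to the carbon that holds bromine. At the saddle point the reacting atoms form a ring of six atoms; the aldehyde group is s-cis to the C9-C8 double bond, and the approach is exo.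

The saddle point and the minima on both sides were optimised at one level only, B3LYP-D3(BJ)/def2-SVP; every other level treated below is a single point on those structures. What is open is this: how high is the barrier at the level of the geometries, and what does each of the other levels make of it? As a convention for what comes next, the level is B3LYP-D3(BJ)/def2-SVP in the gas phase and the energies are given in electronic energy, unless something else is named; a barrier is counted from the separated molecules.

The shifts come before the barriers. The dispersion term is taken by itself: at B3LYP-D3(BJ)/def2-SVP, in electronic energy, the D3(BJ) dispersion term lowers the barrier, counted from the separated molecules, by 11.0 kcal/mol. Next is a level that differs in both functional and basis set: set against B3LYP-D3(BJ)/def2-SVP, M06-2X/def2-TZVP//B3LYP-D3(BJ)/def2-SVP raises the barrier, counted from the separated molecules, by 7.4 kcal/mol, both in electronic energy in the gas phase. With the basis set of the geometries retained, set against B3LYP-D3(BJ)/def2-SVP, ωB97X-D/def2-SVP//B3LYP-D3(BJ)/def2-SVP raises the barrier, counted from the separated molecules, by 5.0 kcal/mol, both in electronic energy in the gas phase. For the remaining level, set against B3LYP-D3(BJ)/def2-SVP, ωB97X-D/def2-TZVP//B3LYP-D3(BJ)/def2-SVP raises the barrier, counted from the separated molecules, by 9.1 kcal/mol, both in electronic energy in the gas phase.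

As for the barriers themselves, keeping the structures of the saddle point and of the minima on both sides as B3LYP-D3(BJ)/def2-SVP gave them, the barrier in electronic energy above the separated molecules in the gas phase is 3.0 kcal/mol at B3LYP-D3(BJ)/def2-SVP, 14.0 kcal/mol at B3LYP/def2-SVP, 10.4 kcal/mol at M06-2X/def2-TZVP, 8.0 kcal/mol at ωB97X-D/def2-SVP and 12.1 kcal/mol at ωB97X-D/def2-TZVP.

The reaction energies belong to a separate question, namely where the product lies against the two separate molecules. The geometries' own level yields a reaction energy of -29.4 kcal/mol in electronic energy between the separate, relaxed molecules of the two sides at B3LYP-D3(BJ)/def2-SVP in the gas phase. Leaving the dispersion term out, the calculation finds a reaction energy of -18.0 kcal/mol in electronic energy between the separate, relaxed molecules of the two sides at B3LYP/def2-SVP//B3LYP-D3(BJ)/def2-SVP in the gas phase. Then comes a reaction energy of -27.9 kcal/mol in electronic energy between the separate, relaxed molecules of the two sides at M06-2X/def2-TZVP//B3LYP-D3(BJ)/def2-SVP in the gas phase. The two remaining single points give a reaction energy of -34.7 kcal/mol in electronic energy between the separate, relaxed molecules of the two sides at ωB97X-D/def2-SVP//B3LYP-D3(BJ)/def2-SVP in the gas phase and a reaction energy of -27.4 kcal/mol in electronic energy between the separate, relaxed molecules of the two sides at ωB97X-D/def2-TZVP//B3LYP-D3(BJ)/def2-SVP in the gas phase.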